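Groups first, straight off the drawing of this step: `C[C:1]#[N+:7][S-:3].CC(=O)O[C:8]1=[CH:6]CCC1>>CC(=O)O[C@@:8]12CCC[C@@H:6]1[C:1](C)=[N:7][S:3]2`. As drawn, from left to right, this step is a 1,3-dipolar cycloaddition of a nitrile sulfide to an alkene. The nitrile sulfide, `C[C:1]#[N+:7][S-:3]`, is a three-atom chain with a methyl group on one end. That methyl group sits on C1, C1 is triple-bonded to N7, and N7 carries S3 at the far end of the chain. Formal charges as drawn: plus on N7, minus on S3. The alkene, `CC(=O)O[C:8]1=[CH:6]CCC1`, is an enol acetate: a carbocycle of five atoms with one double bond in it. C8 carries the acetyloxy group through its oxygen, plus a ring methylene. C6 carries one hydrogen and the other ring methylene. The two alkene carbons are therefore unlike each other: C8 has an oxygen on it and no hydrogen, C6 has a hydrogen and no oxygen.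

Pairing as drawn: the carbon end of the chain meets C6, and the sulfur end meets C8. C1-C6 forms and S3-C8 forms, two new single bonds in the same step. C6-C8 drops to a single bond. C1-N7 drops to a double bond. The formal charges are gone from the drawn product.

What is new in the product is a second ring of five atoms, made of C1, N7, S3, C8 and C6, fused to the old carbocycle at C6-C8. C8 now bears sulfur and the acetyloxy group, C6 bears C1 and its hydrogen, and both are stereocentres as drawn.

Both barriers are electronic energies in the gas phase, counted from the separated molecules, on geometries from B3LYP-D3(BJ)/def2-SVP. This step's barrier reads 17.4 kcal/mol at B3LYP/def2-SVP and 6.8 kcal/mol at B3LYP-D3(BJ)/def2-SVP, a move by -10.6 kcal/mol. That move has a median of -9.6 kcal/mol in its class (453 steps computed alike) and runs from -11.5 kcal/mol to -7.5 kcal/mol in eight of ten: this step lies inside that span. For a next step of this class computed alike: add the class's median to the barrier at B3LYP/def2-SVP and allow for 2.1 kcal/mol: so near the sum came to the barrier at B3LYP-D3(BJ)/def2-SVP in eight of ten or more of these steps. For this step the sum is 7.8 kcal/mol and the barrier at B3LYP-D3(BJ)/def2-SVP 6.8 kcal/mol: 1.0 kcal/mol apart, within the allowance.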